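In the nitrile sulfide `c1ccc([C:4]#[N+:2][S-:6])cc1` the phenyl ring sits on C4, which is joined to N2 by a triple bond as drawn, and N2 is joined to S6. N2 carries the formal positive charge and S6 the formal negative one, and S6 bears no further group. In the alkyne `COC[C:8]#[CH:1]` the methoxymethyl group sits on C8, while C1 carries a hydrogen. C1 and C8 share a triple bond as drawn.

Which atoms can meet? The nitrile sulfide offers C4 and S6 as its ends, the alkyne offers C1 and C8, and there are two ways to join them. One is the substituted carbon at sulfur path, drawn as `c1ccc([C:4]#[N+:2][S-:6])cc1.COC[C:8]#[CH:1]>>COC[c:8]1[s:6][n:2][c:4](-c2ccccc2)[cH:1]1`: C4-C1 forms and S6-C8 forms, and the product is `COCc1cc(-c2ccccc2)ns1`. The other is the substituted carbon at carbon path, drawn as `c1ccc([C:4]#[N+:2][S-:6])cc1.COC[C:8]#[CH:1]>>COC[c:8]1[c:4](-c2ccccc2)[n:2][s:6][cH:1]1`: C4-C8 forms and S6-C1 forms, and the product is `COCc1csnc1-c1ccccc1`. Each product holds a five-membered ring of sulfur, nitrogen and three carbons.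

Which orientation should have the lower barrier? The forecaster reasoned that S6 would carry the larger weight in the filled frontier orbital of the nitrile sulfide and that C4 would carry it in the empty one. The forecaster reasoned that C1 would hold the larger weight in both frontier orbitals of the alkyne. It thought that the methoxymethyl group would leave this unchanged. The forecaster argued that the dominant interaction would pair C1 with C4 and leave C8 to bond with S6. The forecaster argued that the phenyl ring on C4 would stand next to the methoxymethyl group on the substituted carbon at carbon path. Placing C8 at S6 should avoid that contact. The forecaster expected that the substituted carbon at sulfur path would have the lower barrier, and that the gap would be clear but not large. The setting, unless another is named: electronic energy, ωB97M-V/def2-TZVP//B3LYP-D3(BJ)/def2-SVP, the gas phase, with a barrier measured from the separated molecules. The blind forecast that the substituted carbon at sulfur path would have the lower barrier holds: the barrier in electronic energy above the separated molecules at ωB97M-V/def2-TZVP//B3LYP-D3(BJ)/def2-SVP in the gas phase on the substituted carbon at carbon path, 10.8 kcal/mol, is higher than that on the substituted carbon at sulfur path, 9.3 kcal/mol. On the size of the gap, the blind forecast of 2.0 kcal/mol for the gap by which the substituted carbon at sulfur path would lie below the other, both barriers taken in electronic energy above the separated molecules at ωB97M-V/def2-TZVP//B3LYP-D3(BJ)/def2-SVP in the gas phase, came out 0.5 kcal/mol too large, which counts as a hit.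

What do the two transition states look like? Bond orders are Wiberg bond orders in the IAO basis, at B3LYP-D3(BJ)/def2-SVP. The calculation has lengths of 2.27 Å for C4-C1 and 2.79 Å for S6-C8 at the transition state of the substituted carbon at sulfur path. The other orientation comes to lengths of 2.33 Å for C4-C8 and 2.66 Å for S6-C1 at the transition state of the substituted carbon at carbon path.

Where on the path do they stand? The transition state is early in both paths. How far have the forming bonds come? The two paths are about the same in the mean share of their change in bond order that the two forming bonds have made and the synchronicity, all at the transition state. Bond by bond, S6-C1 and C4-C8 are about equally far along at the transition state of the substituted carbon at carbon path.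

How far apart do the barriers stand? The barrier in electronic energy above the separated molecules at ωB97M-V/def2-TZVP//B3LYP-D3(BJ)/def2-SVP in the gas phase of the substituted carbon at sulfur path lies 1.5 kcal/mol below that of the substituted carbon at carbon path. The substituted carbon at sulfur path is favoured over the substituted carbon at carbon path, of the paths computed. A second pair of barriers comes next: the barrier in electronic energy above the separated molecules at B3LYP-D3(BJ)/def2-SVP in the gas phase on the substituted carbon at carbon path, 7.1 kcal/mol, is higher than that on the substituted carbon at sulfur path, 5.3 kcal/mol.

And the products? The reaction energy in electronic energy between the separate, relaxed molecules of the two sides at ωB97M-V/def2-TZVP//B3LYP-D3(BJ)/def2-SVP in the gas phase on the substituted carbon at carbon path, -87.1 kcal/mol, and that on the substituted carbon at sulfur path, -87.4 kcal/mol, are about the same.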